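`COC(=O)C[C:2]#[N+:7][S-:3].C[CH:8]=[CH2:9]>>COC(=O)C[C:2]1=[N:7][S:3][C@H:8](C)[CH2:9]1`

`COC(=O)C[C:2]#[N+:7][S-:3].NC(=O)[CH:8]=[CH2:9]>>COC(=O)C[C:2]1=[N:7][S:3][C@H:8](C(N)=O)[CH2:9]1`

One class holds both reactions shown: taken from left to right as drawn, either one is a 1,3-dipolar cycloaddition of a nitrile sulfide to an alkene.

Both left-hand sides hold the same nitrile sulfide: a chain of C2, N7 and S3, with a triple bond C2-N7, a positive formal charge on N7 and a negative one on S3, and with a methylene group on C2 that bears a methyl ester. Beside it stands a terminal alkene, with the double bond C9-C8 and two hydrogens on C9. Each right-hand side is a single neutral molecule. It contains a five-membered ring of one nitrogen, one sulfur and three carbons. Relative to the left-hand side, the new bonds are C2-C9 and S3-C8. C9-C8 drops to a single bond, and C2-N7 stands as a double bond in the ring. The formal charges on N7 and S3 are gone. The one group changed is the substituent on C8. In the methyl member it is a methyl group, joined through its carbon. In the carbamoyl member it is a carbamoyl group, joined through its carbonyl carbon. On the left-hand side this group sits on C8, an atom of the alkene double bond. On the right-hand side it sits on C8 as a ring atom, bonded to S3 and C9.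

Only the level changes; the reaction energies stay electronic and in the gas phase; both reaction energies are defined alike: the difference between the separate, relaxed molecules of the two sides, with the left-hand side subtracted; lower means further towards the negative; at 1.0 kcal/mol or less apart, two reaction energies are too close to call; structures are not part of the comparison: reactants and products are those optimised at B3LYP-D3(BJ)/def2-SVP for both levels.

The methyl member's reaction energy at M06-2X/def2-TZVP amounts to -50.5 kcal/mol, the carbamoyl member's to -48.8 kcal/mol, so that the methyl member lies 1.7 kcal/mol lower.

At ωB97M-V/def2-TZVP the methyl member shows a reaction energy of -55.9 kcal/mol, the carbamoyl member one of -55.2 kcal/mol; with a difference of 0.7 kcal/mol no lower member is named.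

Run the carbamoyl member's reaction forwards and the methyl member's backwards, on paper: the energy of that exchange is the carbamoyl member's reaction energy less the methyl member's.

The step from M06-2X/def2-TZVP to ωB97M-V/def2-TZVP changes the reaction energy of the methyl member by -5.4 kcal/mol and that of the carbamoyl member by -6.4 kcal/mol: the difference goes from +1.7 kcal/mol to +0.7 kcal/mol, a change of 1.0 kcal/mol.

From 638 reactions of this class 1,143 pairs were formed and counted: the median sizes are 6.0 kcal/mol for the shift of a reaction energy and 0.4 kcal/mol for the change of a difference; in eight pairs out of ten the change stays at 0.8 kcal/mol or less; 896 pairs can be ranked at M06-2X/def2-TZVP, and at ωB97M-V/def2-TZVP the ranking is unchanged in 829, reversed in none and lost, as too close, in 67; this pair was itself counted for the class.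

On a further pair from this class, take the difference at ωB97M-V/def2-TZVP to be its value at M06-2X/def2-TZVP: within 0.8 kcal/mol of that value eight times out of ten; of the 896 ranked pairs the ranking survives in 829; for a single reaction energy the median shift is 6.0 kcal/mol: at least twice a difference's 0.4 kcal/mol; the 0.8 kcal/mol reflects how the differences scatter, not how accurate either level is.

This pair's own difference changes by 1.0 kcal/mol between the two settings, outside the rule's 0.8 kcal/mol; the methyl member lies lower at M06-2X/def2-TZVP, while at ωB97M-V/def2-TZVP no lower member can be named.

How often such an estimate holds was counted on some computed cases of the class; for further cases it may hold less often.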